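To the forecaster, the first thought on seeing `C/[CH:8]=[CH:1]\[CH:3]1[O:4][C:5]1(C)N` beside `C[C:5](N)=[O:4]` and `C[CH:8]1[CH:1]=[CH:3]1` was that everything should happen around one carbon. As drawn, C3 is a member of the three-membered oxygen ring and also carries the propenyl chain. The bonds C5-C3 and C3-O4 break, and C3-C8 forms, so the carbon that leaves one small ring enters another. The labelled reaction is `C/[CH:8]=[CH:1]\[CH:3]1[O:4][C:5]1(C)N>>C[C:5](N)=[O:4].C[CH:8]1[CH:1]=[CH:3]1`.

The forecaster reasoned that the fragment with C5, O4, the methyl group and the amino group would depart as the amide. It thought that the nitrogen lone pair and the growing carbonyl group would push the two ring bonds at C3 open in one motion. The forecaster pictured C3 as a carbene-like centre next to the alkene, and it expected that centre to close onto C8. The amino group was thought to ease the departure of the amide, and the methyl group on C8 was thought to support whatever character would develop at that carbon.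

On the barrier, the forecaster argued that cutting two sigma bonds at a single carbon while making a new one to a formerly trigonal carbon should be costly. It expected the price of the unsaturated three-membered carbon ring to add to that cost, and it expected a barrier above those of ordinary openings of the oxygen ring. The forecaster assumed that this price would already be paid at the saddle point, so that the geometry there should look like the product side. From that it inferred that C3-O4 should be stretched beyond a normal single bond. It also expected C3-C8 to be on its way to closure while still longer than a finished bond. The position of the transition state was guessed as late.

The calculated geometry comes next, bond by bond. For the new ring bond the optimised saddle point has C3-C8 measuring 1.75 Å at the transition state, which may be set beside C3-C8 measuring 1.51 Å at the product end of the path. On this distance, the blind forecast of 2.05 Å for C3-C8 at the transition state is 0.30 Å longer than the calculated value. The carbon-carbon bond of the oxygen ring starts with C5-C3 measuring 1.48 Å at the reactant end of the path, and the saddle point shows C5-C3 measuring 1.78 Å at the transition state. C3-C8 at the transition state, 1.75 Å, and C5-C3, 1.78 Å, are about the same.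

The carbon-oxygen bond at C3 is the remaining one. The calculation finds C3-O4 measuring 1.44 Å at the reactant end of the path, and then C3-O4 measuring 1.42 Å at the transition state. The forecast of 2.15 Å for C3-O4 is 0.73 Å longer than the calculated value.

Lengths say where the atoms stand; how the bonding is distributed is a separate question. For what follows, bond orders are Wiberg bond orders in the IAO basis and charges are IAO charges, at B3LYP-D3(BJ)/def2-SVP. At the saddle point the analysis assigns a bond order of 0.52 for C3-C8 at the transition state and a bond order of 0.48 for C5-C3. For the two bonds that break, the bond order of C3-O4 at the transition state, 0.90, is larger than that of C5-C3, 0.48. Expressed as progress, C3-C8 has made 54% of its change in bond order at the transition state, and C5-C3 has made 49% of its change in bond order. By the same count, C3-O4 has made 1% of its change in bond order. As to sequence, along the path C5-C3 changes before C3-O4, and along the path C3-O4 lags behind C3-C8. The profile itself has a simple form: the path runs in one stage.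

The charges on the departing oxygen can be read in the same scheme. The computed values are -0.45 e on O4 at the reactant end of the path and -0.36 e on O4 at the transition state. For C8, the carbon that receives the new bond, they are -0.12 e on C8 at the reactant end of the path and 0.02 e on C8 at the transition state.

The energies remain. As a convention, energies are given in electronic energy at M06-2X/def2-TZVP//B3LYP-D3(BJ)/def2-SVP in the gas phase, unless something else is named, and a barrier is counted from the minimum at the reactant end of the path. Between reactant and the pair of products the calculation yields a reaction energy in electronic energy between the minima at the two ends of the path at M06-2X/def2-TZVP//B3LYP-D3(BJ)/def2-SVP in the gas phase that comes to 16.8 kcal/mol. The climb to the saddle point is a barrier in electronic energy above the minimum at the reactant end of the path at M06-2X/def2-TZVP//B3LYP-D3(BJ)/def2-SVP in the gas phase that comes to 88.4 kcal/mol. Regarding that height, the blind forecast of 52.0 kcal/mol for the barrier in electronic energy above the minimum at the reactant end of the path at M06-2X/def2-TZVP//B3LYP-D3(BJ)/def2-SVP in the gas phase lies 36.4 kcal/mol under the calculated value.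

The last question is where the saddle point lies between the two ends. Over the set of bonds, on average the three forming and breaking bonds stand at 35% of their change in bond order at the transition state. Concerning its position, the blind forecast that the transition state would be late does not hold: the saddle point is early.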